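Start with what hangs on the reacting atoms of `C/[CH:7]=[CH:1]/[CH2:8][O:9][c:2]1[cH:6][cH:12][c:10]([N+](=O)[O-])[cH:4][cH:5]1`. O9 links the ring carbon C2 to the methylene C8. C8 is joined to C1, C1 is double-bonded to C7, and C7 carries a methyl group. On the ring, C6 sits next to C2 and bears a hydrogen. The nitro group stands on C10, opposite C2 in the ring.

The product is `C[C@@H:7]([CH:1]=[CH2:8])[C@@H:6]1[C:2](=[O:9])[CH:5]=[CH:4][C:10]([N+](=O)[O-])=[CH:12]1`. Reading one drawing against the other, C6-C7 forms and O9-C8 breaks. C2-O9 rises to a double bond, which makes a ketone of the ether carbon. C8-C1 rises to a double bond, and C1-C7 drops to a single bond, so the alkene has moved along the chain toward its end. C6 now carries four single bonds, and both C6 and C7 are stereocentres. At the saddle point six of the labelled atoms form a ring, in a chair shape.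

How high is the climb to that saddle point? From which starting point is it counted, and what does the answer depend on? One convention has to be fixed beforehand: the level is ωB97M-V/def2-TZVP//B3LYP-D3(BJ)/def2-SVP in the gas phase and the energies are given in electronic energy, unless something else is named; a barrier is counted from the reactant at its lowest located minimum. For this rearrangement the calculation gives a barrier in electronic energy above the reactant at its lowest located minimum at ωB97M-V/def2-TZVP//B3LYP-D3(BJ)/def2-SVP in the gas phase that comes to 40.7 kcal/mol.

The reactant's lowest minimum is one starting point. Following the path back from the saddle point ends in a minimum of its own, and counting from there leaves a barrier in electronic energy above the minimum at the reactant end of the path at ωB97M-V/def2-TZVP//B3LYP-D3(BJ)/def2-SVP in the gas phase that comes to 40.5 kcal/mol.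

What do other levels make of the same geometries? Set side by side, with the saddle point and the minima on both sides kept as optimised at B3LYP-D3(BJ)/def2-SVP, the barrier in electronic energy above the reactant at its lowest located minimum in the gas phase comes to 34.8 kcal/mol at B3LYP-D3(BJ)/def2-SVP, 33.2 kcal/mol at B3LYP-D3(BJ)/6-31G(d), 38.6 kcal/mol at PBE0-D3(BJ)/def2-SVP, 38.7 kcal/mol at ωB97X-D/6-311+G(d,p) and 40.7 kcal/mol at ωB97M-V/def2-TZVP. Against the geometry's own level, in electronic energy in the gas phase, the change from B3LYP-D3(BJ)/def2-SVP to B3LYP-D3(BJ)/6-31G(d)//B3LYP-D3(BJ)/def2-SVP lowers the barrier, counted from the reactant at its lowest located minimum, by 1.6 kcal/mol. Changing the functional while keeping the basis set, in electronic energy in the gas phase, the change from B3LYP-D3(BJ)/def2-SVP to PBE0-D3(BJ)/def2-SVP//B3LYP-D3(BJ)/def2-SVP raises the barrier, counted from the reactant at its lowest located minimum, by 3.8 kcal/mol. Likewise, in electronic energy in the gas phase, the change from B3LYP-D3(BJ)/def2-SVP to ωB97X-D/6-311+G(d,p)//B3LYP-D3(BJ)/def2-SVP raises the barrier, counted from the reactant at its lowest located minimum, by 3.9 kcal/mol.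

What does a surrounding medium do to the climb? For toluene, going from the gas phase to a conductor-like polarizable continuum model of toluene at B3LYP-D3(BJ)/def2-SVP, in electronic energy, lowers the barrier, counted from the reactant at its lowest located minimum, by 1.5 kcal/mol. With the other model of that solvent, going from the gas phase to the SMD (solvation model based on density) continuum model of toluene at B3LYP-D3(BJ)/def2-SVP, in electronic energy, moves the barrier, counted from the reactant at its lowest located minimum, by 0.6 kcal/mol, which counts as about the same. For acetonitrile, going from the gas phase to a conductor-like polarizable continuum model of acetonitrile at B3LYP-D3(BJ)/def2-SVP, in electronic energy, lowers the barrier, counted from the reactant at its lowest located minimum, by 2.7 kcal/mol, and going from the gas phase to the SMD (solvation model based on density) continuum model of acetonitrile at B3LYP-D3(BJ)/def2-SVP, in electronic energy, lowers the barrier, counted from the reactant at its lowest located minimum, by 2.0 kcal/mol.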